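`CC(C)(C)OC(=O)[C:1](=[CH2:4])[CH2:7][Se@@:3](C)=[O:2]`

I start with the ring. At the transition state the reacting atoms form a ring of five: C4, C1, C7, Se3 and O2. I trace it around the structures. Here is the step as drawn: `CC(C)(C)OC(=O)[C:1](=[CH2:4])[CH2:7][Se@@:3](C)=[O:2]>>CC(C)(C)OC(=O)[C:1]([CH2:4][O:2][Se:3]C)=[CH2:7]`.

On the left, C1 carries the ester group with its tert-butyl end, a double bond to C4 and a single bond to C7. C7 is bonded to Se3. Se3 carries a methyl group and a double bond to O2. On the right, O2 sits between C4 and Se3, and C7 is a methylene end on C1. C4, C1 and C7 form a chain of three carbons on both sides, and that chain stays whole. Se3 keeps its methyl group and keeps O2.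

So I can write the changes. C4-O2 forms. C7-Se3 breaks. C1-C7 rises to a double bond. C4-C1 drops to a single bond. Se3-O2 drops to a single bond. The ester group and the methyl group lie outside the ring, so I leave them aside. That is my list, and I stick to it.

The step drawn here, read from left to right, is a [2,3]-sigmatropic rearrangement of an allylic sulfoxide or selenoxide (the Mislow-Evans type). The path has a single stage.

I need a setting for the energies. The setting, unless another is named: electronic energy, B3LYP-D3(BJ)/def2-SVP, the gas phase, with a barrier measured from the minimum at the reactant end of the path. I also need a meaning for the bond numbers. By bond order is meant the Wiberg bond order in the IAO basis.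

Now I walk the path from the reactant end. Where does the transition state lie? 37% of the stretch of the path in which the bonds change lies before the transition state. At that place I read C4-O2 and C7-Se3. At 37% of the stretch of the path in which the bonds change, the electronic energy at B3LYP-D3(BJ)/def2-SVP in the gas phase is 7.9 kcal/mol above the minimum at the reactant end of the path, with C4-O2 at 2.00 Å (bond order 0.40), C7-Se3 at 2.35 Å (0.53).

How high is the barrier, then? The climb comes out as a barrier of 7.9 kcal/mol above the minimum at the reactant end of the path, in electronic energy at B3LYP-D3(BJ)/def2-SVP in the gas phase. Right beside it I put a barrier of 14.2 kcal/mol above the minimum at the reactant end of the path, in electronic energy at ωB97M-V/def2-TZVP//B3LYP-D3(BJ)/def2-SVP in the gas phase.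

Is the transition state early or late? Early or late is judged here by the bond orders: on average the two forming and breaking bonds have come 36% of their way at the transition state (early under 40%, late over 60%), which makes it early; the place on the way, in per cent of the stretch, is a second measure.

Now I move on along the path. C4 and O2 stay my atoms to watch, and C7 and Se3 with them. At 74% of the stretch of the path in which the bonds change, the electronic energy at B3LYP-D3(BJ)/def2-SVP in the gas phase is 4.1 kcal/mol below the minimum at the reactant end of the path, with C4-O2 at 1.48 Å (bond order 0.89), C7-Se3 at 2.67 Å (0.17). The point at 74% of that stretch is not the path's end: its energy stands 11.7 kcal/mol above the minimum at the product end of the path. The calculation gives a -15.8 kcal/mol reaction energy between the minima at the two ends of the path, in electronic energy at B3LYP-D3(BJ)/def2-SVP in the gas phase.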